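Drawn with labels on the reacting atoms, `CO[CH:7](C)[NH:4][CH:1](C)[CH3:11]>>CO[C-:7](C)/[NH+:4]=[CH:1]/C.[CH4:11]` is the first reaction and `N[CH:12]([CH:9]=O)[CH:3](O)[CH3:13]>>N/[CH:12]=[CH:3]/O.O=[CH:9][CH3:13]` is the second reaction. The first reaction starts from the secondary amine `CO[CH:7](C)[NH:4][CH:1](C)[CH3:11]`. Its nitrogen, N4, carries one hydrogen and has two carbon neighbours, C7 and C1. C7 bears a methoxy group, a methyl group and the hydrogen H7, and oxygen and nitrogen therefore sit on the same carbon. C1 bears a hydrogen and two methyl groups, which makes it part of an isopropyl group, and C11 is the carbon of one of these methyl groups. The drawing of the end shows what changes. C1-C11 breaks, and the isopropyl group gives up a methyl carbon. C7-H7 breaks, and the carbon that bears the methoxy group gives up its hydrogen. C11-H7 forms, and the methyl carbon and the hydrogen end up in methane, `[CH4:11]`. C1-N4 rises to a double bond. The remaining atoms make up `C/[CH:1]=[NH+:4]/[C-:7](C)OC`, drawn with a positive charge on N4 and a negative charge on C7, whereas the starting amine is drawn neutral. The methoxy group, the methyl group on C7 and the remaining methyl group on C1 pass through unchanged as drawn. Apart from H7, the hydrogens sit on the methyl groups, the methoxy group, C1 and N4, and each is still on its atom at the end. At the transition state the reacting atoms form a ring of five atoms, running through H7, C7, N4, C1 and C11. The level is ωB97M-V/def2-TZVP on geometries from B3LYP-D3(BJ)/def2-SVP in the gas phase throughout; each barrier is counted from the minimum at the reactant end of the path. A frequency calculation at B3LYP-D3(BJ)/def2-SVP gives the zero-point and thermal terms; the temperature is 298.15 K. The first reaction's barrier in kcal/mol: electronic energy 87.3; with zero-point energy 81.1; enthalpy 81.6; free energy (harmonic, 1 atm) 80.7; free energy (low modes after Grimme, 1 M) 80.5.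

The second reaction starts from `[CH3:13][CH:3](O)[CH:12](N)[CH:9]=O`, a chain of four carbons with an aldehyde group at one end and a methyl group at the other. C9 is the aldehyde carbon, and it is bonded to C12. C12 bears an amino group and a hydrogen. C3 bears a hydroxyl group, a hydrogen and the methyl carbon C13. C12-C9 breaks and C3-C13 breaks, while C13-C9 forms: the methyl group moves off C3 and onto the aldehyde carbon. C3-C12 rises to a double bond. The aldehyde group keeps its oxygen and its hydrogen and ends up in acetaldehyde, `[CH3:13][CH:9]=O`. The remaining atoms make up `N/[CH:12]=[CH:3]/O`, an alkene with the amino group on C12 and the hydroxyl group on C3. Every species in this drawing is neutral. Each hydrogen stays on the atom that carries it at the start, on the methyl group, the hydroxyl group, the amino group, C12, C3 and C9 alike. At the transition state the reacting atoms form a ring of four atoms, all of them carbon: C3, C12, C9 and C13. From electronic energy to free energy, the second reaction's barrier in kcal/mol reads 83.2 (electronic energy), 81.2 (zero-point energy added), 80.8 (enthalpy), 81.8 (free energy, harmonic, 1 atm), 81.8 (free energy, low modes after Grimme, 1 M). From 1 atm to 1 M neither free-energy barrier moves: in each reaction one species becomes one saddle point. The low modes' treatment after Grimme moves the first reaction's barrier by about -0.3 and the second's by about 0.0 kcal/mol in the last step, apart from the standard state.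

On the drawings, each reaction forms one bond and breaks two. In each, a methyl carbon leaves the carbon that holds it at the start and ends up bonded to a new partner. In the first reaction that partner is a hydrogen, and the methyl carbon ends up in methane. In the second reaction the partner is the aldehyde carbon, and the methyl carbon ends up in acetaldehyde. The reacting atoms include a nitrogen in the first reaction and are all carbon in the second reaction. The first reaction ends with charges drawn on two atoms, the second reaction with none. The groups differ as well: a methoxy group in the first reaction, and an amino, a hydroxyl and an aldehyde group in the second reaction. Read across the two drawings, one or more of the bonds that form or break in the first reaction end at a hydrogen atom, in the second reaction none does; both start from one molecule and end as more than one; the two are paired because their electronic barriers lie within 5.0 kcal/mol, their heavy atoms within three, they share no molecule and are not of one class. In electronic energy the first reaction's barrier is the higher by 4.1 kcal/mol; in free energy (low modes after Grimme, 1 M) the second reaction's is, by 1.3 kcal/mol: the order has turned round. Zero-point energy gives -4.2, the step to enthalpy +0.9, the step to free energy -1.9 and the last step -0.2 kcal/mol to the first reaction's barrier less the second's; a plus raises the first reaction's barrier against the second's. The largest of the four parts is that of zero-point energy; that step leads in 81 of every 100 pairs of this kind (a hydrogen at the changing bonds in one reaction alone; both from one molecule to more than one) chosen as this one is, computed alike, in which one step leads at all; zero-point energy and the step to enthalpy pull against each other. Zero-point energy shifts the first reaction's barrier by -6.2 and the second reaction's by -2.0 kcal/mol; the lower of the two steps is the first reaction's. C7-H7 is the bond that breaks at the carbon bearing the methoxy group, a methyl group and N4. As drawn, the first reaction starts with fifteen bonds to hydrogen, the second with nine. Above 2,500 cm-1 the first reaction has fifteen modes in the reactant and fourteen at the saddle point, the second nine and nine; in both the first count equals the number of bonds to hydrogen atoms; in the first reaction one bond to hydrogen breaks, C7-H7, and one such mode is missing at the saddle point; in the second reaction none breaks and none is missing. The modes above 2,500 cm-1 move the first reaction's barrier by -4.3 and the second's by +0.1 kcal/mol: the first reaction's part is the lower; all other modes together move the first's by -1.9 and the second's by -2.1 kcal/mol. As in 82 of 100 pairs of this kind, the reaction with a hydrogen among the atoms whose bonds form or break has the lower zero-point step; this share is counted over all pairs of the kind, and asks only which zero-point step is the lower. In the first reaction one stretch of a bond to hydrogen, a mode above 2,500 cm-1, is there in the reactant and not at the saddle point: that of the bond that breaks; its zero-point energy comes off the barrier; all other modes together close again 0.2 kcal/mol of the gap of 4.4 kcal/mol that the modes above 2,500 cm-1 put between the two zero-point steps.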